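`COC(=O)[C:1](C#N)=[N+:6]=[N-:2].CC(=O)[C:3]#[CH:5]`

Student: If a paper quotes a barrier for this cycloaddition, how far does that number depend on the level at which it was evaluated?

Tutor: Start with the ring of atoms in which the bonds change. At the saddle point the reacting atoms C1, N6, N2, C5 and C3 form a ring of five. Three of them come from the diazo compound `COC(=O)[C:1](C#N)=[N+:6]=[N-:2]`, in which C1 carries a methyl ester group and a cyano group and is joined through N6 to the terminal N2. The other two come from the alkyne `CC(=O)[C:3]#[CH:5]`, in which C3 bears the acetyl group and C5 bears a hydrogen.

Now read the product, `COC(=O)[C@@:1]1(C#N)[N:6]=[N:2][CH:5]=[C:3]1C(C)=O`. Two bonds form: C1-C3 is a new bond, and N2-C5 is a new bond. C1-N6 drops to a single bond. The triple bond of the alkyne is drawn as a double bond in the product. C1 ends with four different neighbours.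

The saddle point and the minima on both sides were optimised at B3LYP-D3(BJ)/def2-SVP; every other level here is a single point on those structures. What does going to each of the other levels do to the barrier? And how high is the barrier at each of them?

A convention comes before any energy: energies are given in electronic energy at B3LYP-D3(BJ)/def2-SVP in the gas phase, unless something else is named, and a barrier is counted from the separated molecules.

Take the shifts in the order of the names. With the same basis set, going from B3LYP-D3(BJ)/def2-SVP to B3LYP/def2-SVP//B3LYP-D3(BJ)/def2-SVP, in electronic energy in the gas phase, raises the barrier, counted from the separated molecules, by 9.4 kcal/mol. Next, going from B3LYP-D3(BJ)/def2-SVP to B3LYP-D3(BJ)/def2-TZVP//B3LYP-D3(BJ)/def2-SVP, in electronic energy in the gas phase, raises the barrier, counted from the separated molecules, by 4.4 kcal/mol.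

Then come the three levels of the second family. Going from B3LYP-D3(BJ)/def2-SVP to M06-2X/6-31G(d)//B3LYP-D3(BJ)/def2-SVP, in electronic energy in the gas phase, raises the barrier, counted from the separated molecules, by 3.7 kcal/mol. Going from B3LYP-D3(BJ)/def2-SVP to M06-2X/6-311+G(d,p)//B3LYP-D3(BJ)/def2-SVP, in electronic energy in the gas phase, raises the barrier, counted from the separated molecules, by 5.9 kcal/mol. Finally, going from B3LYP-D3(BJ)/def2-SVP to M06-2X/def2-TZVP//B3LYP-D3(BJ)/def2-SVP, in electronic energy in the gas phase, raises the barrier, counted from the separated molecules, by 8.5 kcal/mol.

Now the barriers themselves, in that order. At the geometry's own level the calculation finds a barrier of 11.2 kcal/mol in electronic energy above the separated molecules at B3LYP-D3(BJ)/def2-SVP in the gas phase. The single point beside it yields a barrier of 20.6 kcal/mol in electronic energy above the separated molecules at B3LYP/def2-SVP//B3LYP-D3(BJ)/def2-SVP in the gas phase. Then there is a barrier of 15.6 kcal/mol in electronic energy above the separated molecules at B3LYP-D3(BJ)/def2-TZVP//B3LYP-D3(BJ)/def2-SVP in the gas phase. The second family opens with a barrier of 14.9 kcal/mol in electronic energy above the separated molecules at M06-2X/6-31G(d)//B3LYP-D3(BJ)/def2-SVP in the gas phase. After that stands a barrier of 17.1 kcal/mol in electronic energy above the separated molecules at M06-2X/6-311+G(d,p)//B3LYP-D3(BJ)/def2-SVP in the gas phase. The list closes with a barrier of 19.7 kcal/mol in electronic energy above the separated molecules at M06-2X/def2-TZVP//B3LYP-D3(BJ)/def2-SVP in the gas phase.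

The reaction energies get the same treatment. The computed value at the geometry's own level is a reaction energy of -42.5 kcal/mol in electronic energy between the separate, relaxed molecules of the two sides at B3LYP-D3(BJ)/def2-SVP in the gas phase. Beside it stands a reaction energy of -34.3 kcal/mol in electronic energy between the separate, relaxed molecules of the two sides at B3LYP/def2-SVP//B3LYP-D3(BJ)/def2-SVP in the gas phase. Then comes a reaction energy of -36.4 kcal/mol in electronic energy between the separate, relaxed molecules of the two sides at B3LYP-D3(BJ)/def2-TZVP//B3LYP-D3(BJ)/def2-SVP in the gas phase. The three remaining single points give a reaction energy of -47.0 kcal/mol in electronic energy between the separate, relaxed molecules of the two sides at M06-2X/6-31G(d)//B3LYP-D3(BJ)/def2-SVP in the gas phase, a reaction energy of -41.9 kcal/mol in electronic energy between the separate, relaxed molecules of the two sides at M06-2X/6-311+G(d,p)//B3LYP-D3(BJ)/def2-SVP in the gas phase and a reaction energy of -38.9 kcal/mol in electronic energy between the separate, relaxed molecules of the two sides at M06-2X/def2-TZVP//B3LYP-D3(BJ)/def2-SVP in the gas phase.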